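In `CO[c:1]1[cH:4][cH:3]oc(=O)[cH:9]1.CO[C:7]#[C:2]C>>CO[C:1]1=[CH:4][C@@H:3]2OC(=O)[C@H:9]1[C:2](C)=[C:7]2OC` the bonds that have to be made are C9-C2 and C3-C7. As drawn, from left to right, this step is a Diels-Alder reaction of a 2-pyrone with an alkyne. The left side holds two molecules. One is the pyrone, a six-membered ring of five carbons and one oxygen, with a methoxy group on C1. The carbonyl group stands next to C9, the ring oxygen next to C3, and each of these two reacting carbons bears one hydrogen. The other molecule is an alkyne with two different ends: C7 bears a methoxy group and C2 bears a methyl group. The new bonds join C9 to the methyl-bearing C2 and C3 to the methoxy-bearing C7. No link between two atoms is gone on the product side; the other changes are changes of bond type. Written with alternating bonds, the pyrone has double bonds at C9-C1 and C4-C3, and a single bond at C1-C4. C9-C1 drops to a single bond, C4-C3 drops to a single bond, and C1-C4 rises to a double bond. C2-C7 is triple in the alkyne and double in the product. The right side is one bicyclic molecule with bridgeheads C3 and C9, and three bridges link them: C4 and C1, C7 and C2, and the ring oxygen and carbonyl carbon. The geometries, the harmonic frequencies and the energies all come from one level, B3LYP-D3(BJ)/def2-SVP in the gas phase; the two reaction energies told here are taken between the separate, relaxed molecules of the two sides, as the product side's energy less the reactant side's; in this class two molecules become one. The electronic reaction energy of this step, -39.8 kcal/mol, becomes -35.9 kcal/mol with zero-point energy: the correction amounts to +3.9 kcal/mol. Every vibration keeps some energy even at absolute zero, its zero-point energy; one molecule made from two has more vibrations than the two had together. For the 22,029 computed steps of whatever class in which two molecules become one, the largest with 28 non-hydrogen atoms, around a median of +4.5 kcal/mol, four in five of the corrections lie from +3.4 kcal/mol to +5.6 kcal/mol; without a class to go by, the estimate is the electronic reaction energy plus 4.5 kcal/mol, give or take 1.1 kcal/mol. That count is mostly of cycloadditions, though, and a whole class of any kind can lie outside its margin. +4.1 kcal/mol is the median correction of 389 counted steps of this one class; four in five of them lie from +3.7 kcal/mol to +4.6 kcal/mol; this step lies inside that range. The finer rule puts the reaction energy with zero-point energy of a further step of the class at its electronic reaction energy plus 4.1 kcal/mol, margin 0.5 kcal/mol (how far that range reaches from its median); such a margin covers the correction alone and says nothing of how accurate either reaction energy is. Worked on this step, the rule by the count of molecules gives -35.3 kcal/mol; computed: -35.9 kcal/mol; 0.6 kcal/mol apart, inside the count's margin of 1.1 kcal/mol. By the class's rule the estimate is -39.8 kcal/mol plus 4.1 kcal/mol, or -35.7 kcal/mol: a gap of 0.2 kcal/mol to the computed -35.9 kcal/mol, inside that rule's margin of 0.5 kcal/mol; the nearer estimate is the class's.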